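Which bonds have to change in `CC[C@@:7]1(c2cccc(C#N)c2)[CH2:1][C:8](=O)[O:2]1>>CC[C:7](c1cccc(C#N)c1)=[CH2:1].O=[C:8]=[O:2]`, and what stands on each side?

Two bonds have to break, C1-C8 and C7-O2. As drawn, from left to right, this step is a loss of carbon dioxide from a beta-lactone ([2+2] cycloreversion to an alkene).

The left side is a single molecule, `CC[C@@:7]1(c2cccc(C#N)c2)[CH2:1][C:8](=O)[O:2]1`, whose four-membered ring holds three carbons and one oxygen. In that ring, C7 is bonded to C1 and to O2, while C8 is bonded to C1 and to O2 and also carries a carbonyl oxygen outside the ring. Beyond its two ring bonds, C7 bears an ethyl group and a phenyl ring, and that phenyl ring has a cyano group meta to the point of attachment. As drawn, C7 is a stereocentre with four different partners. C1 is a methylene group with two hydrogens, lying between C7 and the carbonyl carbon C8.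

The right side holds two separate molecules. One is `[CH2:1]=[C:7](CC)c1cccc(C#N)c1`, an alkene whose two ends are C1, the methylene end, and C7. The other is `O=[C:8]=[O:2]`, carbon dioxide, made of C8, O2 and the former carbonyl oxygen. C1-C7 rises to a double bond, and O2-C8 rises to a double bond. No atom pair is bonded on the right that was apart on the left. C7 has three partners on the right, and the stereocentre drawn there is gone.

Electronic energies in the gas phase are used throughout; the two levels differ in how the energy is computed, not in the structures: the geometries are those of B3LYP-D3(BJ)/def2-SVP; by reaction energy is meant the difference between the separate, relaxed molecules of the two sides. This step's reaction energy reads -7.8 kcal/mol at B3LYP-D3(BJ)/def2-SVP and -6.7 kcal/mol at ωB97M-V/def2-TZVP, a shift of +1.1 kcal/mol. Among the 172 steps counted for this class, the shift has its median at +1.2 kcal/mol; +0.3 kcal/mol to +1.7 kcal/mol holds eight of ten; among those counted, this step lies inside that span. On a further step of the class, add 1.2 kcal/mol to its reaction energy at B3LYP-D3(BJ)/def2-SVP to estimate the one at ωB97M-V/def2-TZVP, with a margin of 0.9 kcal/mol (how far that span reaches from its median); the margin tells how well the one level can stand in for the other in this class, not how accurate either is. Applied to this step, the rule turns -7.8 kcal/mol into -6.6 kcal/mol (plus 1.2 kcal/mol); the value computed at ωB97M-V/def2-TZVP is -6.7 kcal/mol; the difference, 0.1 kcal/mol, is inside the margin.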